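Which bonds change in `O=[C:4]1CC=N[CH:3]1[C-:7]=[NH2+:2]>>O=[C:4]1CC=N[CH:3]=[C:7]1[NH2:2]`, and how high is the barrier of this step? C4 is the ketone carbon of a ring, bonded to its oxygen and to C3. C3 bears one hydrogen, the ring nitrogen and the side-chain carbon C7. C7 carries a formal negative charge and no hydrogen, and it is double-bonded to N2, which bears two hydrogens and a formal positive charge. A carbon-carbon bond forms, a carbon-carbon bond breaks, a carbon-carbon single bond becomes a double bond and a carbon-nitrogen double bond becomes a single bond: this step and the other members of its class, steps that start from one molecule, taken from a public data set and computed anew, share this pattern of bonds. For the class it counts which bonds change and which of them share an atom, nothing else in the molecule; no member has more than 10 non-hydrogen atoms. The ring of the reactant has five members, four carbons and one nitrogen: going from C4 away from C3, there is a methylene group, then a ring carbon with one hydrogen, double-bonded to the nitrogen that is attached to C3. C4-C3 breaks and the new bond C4-C7 forms, so C4, with its oxygen, passes from C3 to C7. C7-C3 rises to a double bond and C7-N2 drops to a single bond. The product `[NH2:2][C:7]1=[CH:3]N=CC[C:4]1=O` has a new six-membered ring that holds C7; C7 bears the amino group of N2, C3 bears one hydrogen, and neither formal charge remains. Barriers from the minimum at the reactant end of the path, in electronic energy, in the gas phase, on geometries optimised at B3LYP-D3(BJ)/def2-SVP. 14.6 kcal/mol at B3LYP/def2-SVP, 15.0 kcal/mol at B3LYP-D3(BJ)/def2-SVP: this step's barrier moves by +0.4 kcal/mol between the two. The class's own record, 137 steps computed alike: a median move of +0.2 kcal/mol, eight of ten from -0.4 kcal/mol to +0.6 kcal/mol: this step lies inside that span. The class's median move is small, +0.2 kcal/mol, so it is the allowance that counts; take the barrier at B3LYP/def2-SVP of a next step computed alike and add the median of its class; the barrier at B3LYP-D3(BJ)/def2-SVP should lie within 0.6 kcal/mol of that: eight of ten or more of the counted steps lay inside. With nothing added this step's barriers at B3LYP/def2-SVP and at B3LYP-D3(BJ)/def2-SVP lie 0.4 kcal/mol apart; once the median is added the distance is 0.2 kcal/mol (the sum: 14.8 kcal/mol): within the allowance. The 137 steps counted include this step.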